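`C1C[N+:9]([O-:4])=[CH:7]C1.C/[CH:3]=[CH:1]/C(F)(F)F>>C[C@H:3]1[C@H:7]2CCC[N:9]2[O:4][C@@H:1]1C(F)(F)F`

`C1C[N+:9]([O-:4])=[CH:7]C1.C/[CH:3]=[CH:1]/C>>C[C@@H:3]1[C@@H:7]2CCC[N:9]2[O:4][C@H:1]1C`

As drawn, from left to right, either reaction is a 1,3-dipolar cycloaddition of a nitrone to an alkene.

The single change between the two structures is the group on C1: the trifluoromethyl member has a trifluoromethyl group there, and the methyl member has a methyl group. The nitrone is the same in both reactions, a five-membered ring made of N9, C7 and three methylene carbons. N9 carries the positive charge and a double bond to C7, and O4, bonded to N9, carries the negative charge. The alkene has its double bond between C1 and C3, and C3 bears a methyl group in both members, trans to the group on C1. Two bonds form: C7-C3 and O4-C1. C7-N9 drops to a single bond, C3-C1 drops to a single bond, and no bond breaks outright. The changed group stands directly on a reacting atom, C1, which takes up the new bond to O4. Each product is a neutral bicycle: a new five-membered ring of O4, N9, C7, C3 and C1 is fused to the nitrone's old ring along C7-N9. In that new ring, C1 holds its group beside O4, and C3 holds its methyl group beside C7.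

For either member a barrier is the height above the separated molecules; the barriers are given in electronic energy, in the gas phase; which barrier is the lower is said only for gaps over 1.0 kcal/mol; each structure is the one optimised at B3LYP-D3(BJ)/def2-SVP, whatever the level of its energy.

The trifluoromethyl member comes to a barrier of 16.8 kcal/mol at B3LYP/def2-SVP, the methyl member to one of 18.3 kcal/mol; the gap is 1.5 kcal/mol, and the lower barrier is the trifluoromethyl member's.

The trifluoromethyl member's barrier stands at 7.5 kcal/mol and the methyl member's at 9.4 kcal/mol at B3LYP-D3(BJ)/def2-SVP; the gap is 1.9 kcal/mol, and the lower barrier is the trifluoromethyl member's.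

The trifluoromethyl member's barrier moves by -9.3 kcal/mol from B3LYP/def2-SVP to B3LYP-D3(BJ)/def2-SVP, the methyl member's by -8.9 kcal/mol; the gap, the methyl member's barrier less the trifluoromethyl member's, goes from +1.5 kcal/mol to +1.9 kcal/mol: a move of 0.4 kcal/mol.

Over 211 counted pairs, made of 286 reactions of this class, a gap moves by 0.5 kcal/mol in the median where a barrier moves by 8.6 kcal/mol (sizes alone), and by 1.0 kcal/mol or less in eight pairs of ten; among the 134 pairs with a called gap at B3LYP/def2-SVP the order is the same at B3LYP-D3(BJ)/def2-SVP for 121, the other way round for none and too close to call for 13; this pair is among those counted.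

When a further pair of the class is taken up, what the gap is at B3LYP/def2-SVP serves as the estimate at B3LYP-D3(BJ)/def2-SVP, and eight of ten stay within 1.0 kcal/mol of that; a single barrier is another matter: its median move, 8.6 kcal/mol, is at least twice the gap's, 0.5 kcal/mol; none of these numbers says how accurate either level is.

Here the gap moves by 0.4 kcal/mol, which is within the allowance of 1.0 kcal/mol; the pair's order holds: the trifluoromethyl member has the lower barrier at B3LYP/def2-SVP and at B3LYP-D3(BJ)/def2-SVP.

How often such an estimate holds was counted on some computed cases of the class; for further cases it may hold less often.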